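I start with the drawing: `CC[N+:5](=[CH2:7])[O-:6].C/[CH:9]=[CH:2]\C1OCCO1>>CC[N:5]1[CH2:7][C@@H:9](C)[C@@H:2](C2OCCO2)[O:6]1`. N5 carries an ethyl group and a formal positive charge. O6 sits on N5 and carries a formal negative charge. C7 is a methylene end, double-bonded to N5. In the other molecule, C9 and C2 share the double bond. C9 bears a methyl group, and C2 bears a five-membered ring with two oxygens in it. C7-C9 forms, O6-C2 forms, and a new ring of five atoms closes through N5. C7-N5 drops to a single bond, and so does C9-C2. As drawn, from left to right, this step is a 1,3-dipolar cycloaddition of a nitrone to an alkene.

Now, how high is the barrier of this one saddle point? Which kind of energy do I quote? From which zero do I count? I settle the convention now. Here the level is ωB97M-V/def2-TZVP//B3LYP-D3(BJ)/def2-SVP in the gas phase, energies are told in electronic energy and a barrier is measured from the separated molecules, save where something else is named.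

I begin with the electronic energy, where the calculation finds a barrier of 10.9 kcal/mol at ωB97M-V/def2-TZVP//B3LYP-D3(BJ)/def2-SVP in the gas phase, in electronic energy, above the separated molecules. Now the zero-point term, and I write down a barrier of 12.7 kcal/mol at ωB97M-V/def2-TZVP//B3LYP-D3(BJ)/def2-SVP in the gas phase, in electronic energy with zero-point energy, above the separated molecules.

Enthalpy is the next kind. The enthalpy of activation is the enthalpy of the saddle point minus that of the starting point, with the zero-point energy, the thermal energy and the pressure-volume term included. For this step I note a barrier of 11.9 kcal/mol at ωB97M-V/def2-TZVP//B3LYP-D3(BJ)/def2-SVP in the gas phase, in enthalpy, above the separated molecules.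

Free energy comes next, and the computed value is a barrier of 27.0 kcal/mol at ωB97M-V/def2-TZVP//B3LYP-D3(BJ)/def2-SVP in the gas phase, in free energy (harmonic, 1 atm), above the separated molecules. I turn to the low modes and write down a barrier of 26.8 kcal/mol at ωB97M-V/def2-TZVP//B3LYP-D3(BJ)/def2-SVP in the gas phase, in free energy (low modes after Grimme, 1 atm), above the separated molecules. Then the standard state. The harmonic route lands on a barrier of 25.1 kcal/mol at ωB97M-V/def2-TZVP//B3LYP-D3(BJ)/def2-SVP in the gas phase, in free energy (harmonic, 1 M), above the separated molecules. The route with the low modes treated lands on a barrier of 24.9 kcal/mol at ωB97M-V/def2-TZVP//B3LYP-D3(BJ)/def2-SVP in the gas phase, in free energy (low modes after Grimme, 1 M), above the separated molecules.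

Until now every count began at the separated molecules. What happens if I start from the complex that the two partners form? In electronic energy I get a barrier of 18.1 kcal/mol at ωB97M-V/def2-TZVP//B3LYP-D3(BJ)/def2-SVP in the gas phase, in electronic energy, above the complex of the two partners. In free energy I get a barrier of 21.3 kcal/mol at ωB97M-V/def2-TZVP//B3LYP-D3(BJ)/def2-SVP in the gas phase, in free energy (harmonic, 1 atm), above the complex of the two partners. How far apart do the two zeros lie? Counted from the complex of the two partners the barrier in electronic energy at B3LYP-D3(BJ)/def2-SVP in the gas phase is 11.1 kcal/mol higher than counted from the separated molecules. One caution: in a basis of this size each partner borrows the other's basis functions once the two are close, which lowers the complex and the transition state by a few kcal/mol against the separated molecules (basis-set superposition).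

Where does the step lead? The step shows a -24.1 kcal/mol reaction energy at B3LYP-D3(BJ)/def2-SVP in the gas phase, in electronic energy, between the minima at the two ends of the path. The step has a -30.1 kcal/mol reaction energy at ωB97M-V/def2-TZVP//B3LYP-D3(BJ)/def2-SVP in the gas phase, in electronic energy, between the minima at the two ends of the path.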